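Let us put it on the board and take it slowly: `C[N+:2](=[CH2:9])[CH2-:5].C1COC([C:6]#[CH:1])O1>>C[N:2]1[CH2:9][CH:1]=[C:6](C2OCCO2)[CH2:5]1`. The forecaster reasoned at once that the left-hand structure should be a strongly nucleophilic dipole with its charge spread over C9 and C5.

As drawn, from left to right, this step is a 1,3-dipolar cycloaddition of an azomethine ylide to an alkyne.

Partner A is `[CH2:9]=[N+:2]([CH2-:5])C`, which bears N2, C5 and C9, and partner B is `[CH:1]#[C:6]C1OCCO1`, which bears C1 and C6. Two bonds form, C9-C1 and C5-C6, and a ring of five atoms closes. C1 is the terminal carbon of the triple bond, and C6 carries the dioxolane ring.

Now we follow the forecaster through these structures. The forecaster expected the high-lying frontier orbital of partner A to sit close to the empty orbital of partner B. It reasoned that the acetal carbon should withdraw only weakly through the sigma framework. The forecaster judged the open terminal triple bond ready to react all the same. A low barrier above the complex of the two partners would be the result.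

Next we take the two ends of the triple bond as the forecaster did. The forecaster expected C1 to be the more open end and to carry the larger coefficient of the empty orbital. The forecaster expected the substituted C6 to be less favourable for attack. C9-C1 should therefore be distinctly shorter than C5-C6 at the transition state, and both should still be long. The forecaster concluded that an unstabilized partner A and a low barrier should make the transition state early.

Now we go to the calculation. Here the level is ωB97M-V/def2-TZVP//B3LYP-D3(BJ)/def2-SVP in the gas phase, energies are told in electronic energy and a barrier is measured from the complex of the two partners, save where something else is named.

We begin with the frontier orbitals. The gap from the HOMO of partner B to the LUMO of partner A at B3LYP-D3(BJ)/def2-SVP, 7.3 eV, is larger than the gap from the HOMO of partner A to the LUMO of partner B at B3LYP-D3(BJ)/def2-SVP, 4.8 eV.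

Next we ask how high the pass is. The step has a 2.5 kcal/mol barrier above the complex of the two partners, in electronic energy at ωB97M-V/def2-TZVP//B3LYP-D3(BJ)/def2-SVP in the gas phase. The blind forecast of 9.0 kcal/mol for the barrier in electronic energy above the complex of the two partners at ωB97M-V/def2-TZVP//B3LYP-D3(BJ)/def2-SVP in the gas phase came out 6.5 kcal/mol too high.

Over the whole step we have a reaction energy that comes to -85.2 kcal/mol between the minima at the two ends of the path, in electronic energy at ωB97M-V/def2-TZVP//B3LYP-D3(BJ)/def2-SVP in the gas phase.

Let us look at the two new bonds at the saddle point. The optimised structure has C9-C1 measuring 2.57 Å at the transition state, and the forecast of 2.20 Å for C9-C1 came out 0.37 Å too short. The other new bond comes in with C5-C6 measuring 2.54 Å; the forecast of 2.45 Å for C5-C6 came out 0.09 Å too short, which counts as a hit. C9-C1 at the transition state, 2.57 Å, and C5-C6, 2.54 Å, are about the same. For scale, we write beside them C9-C1 measuring 1.50 Å at the product end of the path and C5-C6 measuring 1.51 Å.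

How far have the bonds come? We need a common language for that, and the charges are IAO charges and the bond orders are of Wiberg's kind, in the IAO basis, at B3LYP-D3(BJ)/def2-SVP. We take the charge of each partner to begin with. Partner A has given up 0.14 e of charge at the transition state, and partner B has taken up 0.14 e of charge at the transition state.

On the new bonds the saddle point shows C9-C1 with a bond order of 0.19 at the transition state and C5-C6 with a bond order of 0.17. The bonds carried over from the partners stand at C9-N2 with a bond order of 1.36, N2-C5 with a bond order of 1.37 and C1-C6 with a bond order of 2.67. C9-C1 stands at 15% of its change in bond order, and C5-C6 stands at 14% of its change in bond order. C9-C1 and C5-C6 are about equally far along at the transition state. The path has a single stage, and along the path C9-C1 and C5-C6 change together.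

So where on the path does the saddle point lie? The blind forecast that the transition state would be early holds: the saddle point is early.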